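On seeing the two structures, the forecaster thought of a cycloaddition in which both new bonds would be made across one transition state. The drawn reaction is `CC(=O)[C:2]#[N+:4][O-:7].C1CC1[CH:5]=[CH2:3]>>CC(=O)[C:2]1=[N:4][O:7][CH2:3][C@H:5]1C1CC1`. For the naming of the molecules, partner A is `CC(=O)[C:2]#[N+:4][O-:7]`, which bears C2, N4 and O7, and partner B is `[CH2:3]=[CH:5]C1CC1`, which bears C3 and C5. As drawn, C2-C5 forms and O7-C3 forms, which closes a ring of five atoms in the product; C2 carries an acetyl group and C5 a cyclopropyl group, while C3 is the unsubstituted end of the alkene.

The forecaster reasoned that the acetyl group would pull electron density away from C2 and make it the electrophilic end of its molecule. It thought that the cyclopropyl group would act as a mild donor and push density toward C3. The forecaster judged that joining C2 to the substituted carbon C5 should cost somewhat more than the opposite pairing, yet it expected the barrier to stay moderate because the acetyl group should make its bearer reactive. On geometry, the forecaster argued that the carbon end should reach the alkene more closely than the oxygen end, so that C2-C5 was expected to be the shorter of the two contacts. The forecaster inferred from a barrier of that size and from long forming bonds that the transition state would be early.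

The geometry of the saddle point comes before any energy. There the reacting atoms form a ring of five atoms, and the path has a single stage. The optimised structure has a C2-C5 distance of 2.20 Å at the transition state. The forecast of 2.20 Å for C2-C5 came out exactly right, which counts as a hit. The oxygen contact appears as an O7-C3 distance of 2.46 Å. On this second distance, the forecast of 2.45 Å for O7-C3 came out 0.01 Å too short, which counts as a hit. For scale, the finished ring has a C2-C5 distance of 1.52 Å at the product end of the path and an O7-C3 distance of 1.46 Å.

How far have the bonds come at that point? A word on definitions is needed here: the charges are IAO charges and the bond orders are of Wiberg's kind, in the IAO basis, at B3LYP-D3(BJ)/def2-SVP. By this count, C2-C5 has covered 29% of the way to its product bond order at the transition state, and O7-C3 has covered 20% of the way to its product bond order. Over the pair, the two forming bonds have made 25% of their change in bond order on average. As to the place of the saddle point on the path, the blind forecast that the transition state would be early holds: the saddle point is early.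

Charge flow and frontier orbitals can be read beside one another. In the calculation, partner A has taken up 0.10 e of charge at the transition state. Among the orbital gaps, the gap from the HOMO of partner A to the LUMO of partner B at B3LYP-D3(BJ)/def2-SVP, 8.0 eV, is larger than the gap from the HOMO of partner B to the LUMO of partner A at B3LYP-D3(BJ)/def2-SVP, 4.3 eV.

The energies remain, and their convention has to be fixed: what follows is electronic energy at ωB97M-V/def2-TZVP on geometries from B3LYP-D3(BJ)/def2-SVP in the gas phase wherever nothing else is named, with each barrier counted from the complex of the two partners. The ring closure comes with a -47.1 kcal/mol reaction energy in electronic energy between the minima at the two ends of the path at ωB97M-V/def2-TZVP//B3LYP-D3(BJ)/def2-SVP in the gas phase. The cost of reaching the saddle point can be split between the two molecules: the 19.0 kcal/mol of electronic energy to distort partner A, the 4.0 kcal/mol of electronic energy to distort partner B and the electronic interaction energy of -16.5 kcal/mol between them add up to the barrier of 6.5 kcal/mol in electronic energy above the separated molecules at B3LYP-D3(BJ)/def2-SVP in the gas phase. The choice of functional and basis set leaves its mark on the climb; one of the hybrid single points yields a 15.0 kcal/mol barrier in electronic energy above the complex of the two partners at B3LYP-D3(BJ)/def2-TZVP//B3LYP-D3(BJ)/def2-SVP in the gas phase, and another functional yields a 19.0 kcal/mol barrier in electronic energy above the complex of the two partners at M06-2X/6-311+G(d,p)//B3LYP-D3(BJ)/def2-SVP in the gas phase. The reference treatment of this discussion arrives at a 17.6 kcal/mol barrier in electronic energy above the complex of the two partners at ωB97M-V/def2-TZVP//B3LYP-D3(BJ)/def2-SVP in the gas phase. The blind forecast of 15.0 kcal/mol for the barrier in electronic energy above the complex of the two partners at ωB97M-V/def2-TZVP//B3LYP-D3(BJ)/def2-SVP in the gas phase came out 2.6 kcal/mol too low.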